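`c1ccc([CH:9]=[N+:7]=[N-:2])cc1.COC[CH:8]=[CH2:1]`

Notes to self on the ring where everything happens: C9, N7, N2, C1 and C8. These five atoms are the reacting atoms, and they make up the ring at the transition state.

The two molecules are `c1ccc([CH:9]=[N+:7]=[N-:2])cc1` and `COC[CH:8]=[CH2:1]`. In the diazo compound C9 carries the phenyl group and a hydrogen, N7 sits in the middle with a formal positive charge, and N2 is the terminal nitrogen with a formal negative charge. In the alkene C8 carries the methoxymethyl group and C1 is the methylene end. The product is `COC[C@H:8]1[C@H:9](c2ccccc2)[N:7]=[N:2][CH2:1]1`, a ring of five atoms as drawn, with the phenyl group on C9 next to the methoxymethyl group on C8.

Bookkeeping from the drawings. C9-C8 forms. N2-C1 forms. C9-N7 drops to a single bond, and C8-C1 drops to a single bond. N7 and N2 stay joined, drawn as a double bond in the product.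

Questions I want answered while walking the path. How many stages does the path have? Where along it does the transition state lie? How far has each of the two new bonds come at the transition state? How high is the barrier?

Conventions, so I do not mix things up when I come back to this. For the bonding numbers, by bond order is meant the Wiberg bond order in the IAO basis, by charge the IAO charge. For the energies, unless something else is named, an energy here is an electronic energy at B3LYP-D3(BJ)/def2-SVP in the gas phase, and a barrier is counted from the complex of the two partners.

On the overall form, the path has a single stage.

Now start from the reactant end and watch the two gaps, carbon to carbon and nitrogen to carbon. In the calculation, at 26% of the stretch of the path in which the bonds change the electronic energy at B3LYP-D3(BJ)/def2-SVP in the gas phase is 13.6 kcal/mol above the complex of the two partners, with C9-C8 at 2.39 Å (bond order 0.18), N2-C1 at 2.37 Å (0.18).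

Next thing to look for is the top of the profile and what the same two contacts look like there. The computed path says that at 41% of that stretch the energy is 16.0 kcal/mol, with C9-C8 at 2.22 Å (bond order 0.34), N2-C1 at 2.23 Å (0.33). This is the saddle point itself: the transition state lies at 41% of the stretch of the path in which the bonds change. As a verdict on its position, judged by how far the bond changes have come, the transition state is early. On the question of the two new bonds, at the transition state, C9-C8 and N2-C1 are about equally far along.

The height of the climb comes out as a barrier in electronic energy above the complex of the two partners at B3LYP-D3(BJ)/def2-SVP in the gas phase that comes to 16.0 kcal/mol. A single-point check on the same geometries yields a barrier in electronic energy above the complex of the two partners at ωB97M-V/def2-TZVP//B3LYP-D3(BJ)/def2-SVP in the gas phase that comes to 18.2 kcal/mol.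

Past the top, I want the halfway marks of the two new bonds. For the carbon-carbon contact, C9-C8 is half changed at 51% of the stretch of the path in which the bonds change. For the nitrogen-carbon contact, N2-C1 is half changed at 53% of that stretch.

Last stop is toward the product end, where the thing to check is what the two ring-closing contacts and the energy look like: at 75% of the stretch of the path in which the bonds change the electronic energy at B3LYP-D3(BJ)/def2-SVP in the gas phase is 0.5 kcal/mol above the complex of the two partners, with C9-C8 at 1.84 Å (bond order 0.79), N2-C1 at 1.89 Å (0.74).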